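The reaction `N=[C:1]=[CH:3][CH2:5]O>>[H]/N=[CH:1]/[CH:3]=[CH:5]/O` starts from a chain of three carbons with a hydroxyl group on C5 and a nitrogen on C1. The bonds that change in this step: a carbon-hydrogen bond forms, a carbon-hydrogen bond breaks, a carbon-carbon single bond becomes a double bond and a carbon-carbon double bond becomes a single bond; the members of its class, steps that start from one molecule, drawn from a public data set and recomputed here, share this pattern. Of a structure only the changing bonds, and which of them have an atom in common, decide on membership; 8 non-hydrogen atoms is the largest member's size. The reactant is a ketenimine: C1 carries no hydrogen and stands between two double bonds, one to the nitrogen, which bears one hydrogen, and one to C3. C3 bears one hydrogen and is joined to C5 by a single bond. C5 is a saturated carbon with the hydroxyl oxygen and two hydrogens, one of them H5. C1 and C5 are both bonded to C3 and have no bond to each other, so the two carbons that exchange H5 lie two bonds apart. H5 is transferred from C5 to C1: C5-H5 breaks and C1-H5 forms. C5-C3 rises to a double bond, and C3-C1 drops to a single bond. At the saddle point the reacting atoms C1, C3, C5 and H5 form a ring of four atoms. The product is an imine and an enol in one chain: C1 now bears the former H5, and the new double bond joins C3 to C5, which now bears the hydroxyl group and one hydrogen. B3LYP-D3(BJ)/def2-SVP, gas phase, for energies, geometries and harmonic frequencies alike; in this class one molecule passes through the saddle point, and both barriers count from the minimum at the reactant end of the path. A barrier with zero-point energy is the electronic barrier plus the change in the energy that vibrations retain at absolute zero. In electronic energy the barrier is 54.3 kcal/mol, with zero-point energy 51.2 kcal/mol: this step's correction comes to -3.1 kcal/mol. The class is counted over 194 steps: their median correction is -4.1 kcal/mol, and four in five of them fall between -4.6 kcal/mol and -3.4 kcal/mol; the step told here lies over that range. To estimate a further step of this class, take 4.1 kcal/mol off its electronic barrier and expect to be within 0.7 kcal/mol, as for at least four in five counted steps. For this step the median correction gives 50.2 kcal/mol, the computed barrier 51.2 kcal/mol: a gap of 1.0 kcal/mol, outside the margin.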